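`C[C:9]1=[C:5](C2CCCC2)[CH2:6]C[CH2:1]1`

A: C9 carries a methyl group and C5 a cyclopentyl group, and these two carbons share the ring double bond. C6 stands next to C5 and holds H6; C1 stands next to C9 and holds H1. One more ring methylene links C6 and C1.

B: And the step as drawn?

A: `C[C:9]1=[C:5](C2CCCC2)[CH2:6]C[CH2:1]1>>C[C:9]1=[CH:1]C[CH:6]=[C:5]1C1CCCC1.[H][H]`

B: How do you classify it?

A: The step drawn here, read from left to right, is a loss of dihydrogen from a five-membered ring (a 1,4-elimination across the ring).

B: Which bonds change?

A: H6-H1 forms, while H6-C6 and C1-H1 break. In the ring, C6-C5 rises to a double bond, C9-C1 rises to a double bond and C5-C9 drops to a single bond.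

B: How high is the saddle point of that change? Which number goes with which kind of energy, and from what starting point is it counted?

A: Let us fix the terms. The level is ωB97M-V/def2-TZVP//B3LYP-D3(BJ)/def2-SVP in the gas phase, the energies are given in electronic energy and a barrier is counted from the reactant at its lowest located minimum, unless something else is named. In the calculation, the step has a barrier that comes to 65.2 kcal/mol above the reactant at its lowest located minimum, in electronic energy at ωB97M-V/def2-TZVP//B3LYP-D3(BJ)/def2-SVP in the gas phase.

B: Now the same saddle point in other kinds of energy. Begin with the zero-point energy.

A: The step then shows a barrier that comes to 60.0 kcal/mol above the reactant at its lowest located minimum, in electronic energy with zero-point energy at ωB97M-V/def2-TZVP//B3LYP-D3(BJ)/def2-SVP in the gas phase.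

B: Enthalpy next?

A: The saddle point now stands at a barrier that comes to 59.7 kcal/mol above the reactant at its lowest located minimum, in enthalpy at ωB97M-V/def2-TZVP//B3LYP-D3(BJ)/def2-SVP in the gas phase.

B: And free energy, with every mode treated as harmonic?

A: The computed step carries a barrier that comes to 59.8 kcal/mol above the reactant at its lowest located minimum, in free energy (harmonic, 1 atm) at ωB97M-V/def2-TZVP//B3LYP-D3(BJ)/def2-SVP in the gas phase.

B: What about a different treatment of the low modes?

A: Then the step has a barrier that comes to 60.1 kcal/mol above the reactant at its lowest located minimum, in free energy (low modes after Grimme, 1 atm) at ωB97M-V/def2-TZVP//B3LYP-D3(BJ)/def2-SVP in the gas phase.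

B: That leaves the standard state. What is it?

A: The standard state of a free energy for dissolved species is the reference concentration at which each species is counted. Both treatments can be placed on that footing. The harmonic one gives a barrier that comes to 59.8 kcal/mol above the reactant at its lowest located minimum, in free energy (harmonic, 1 M) at ωB97M-V/def2-TZVP//B3LYP-D3(BJ)/def2-SVP in the gas phase. The one with the low modes treated apart gives a barrier that comes to 60.1 kcal/mol above the reactant at its lowest located minimum, in free energy (low modes after Grimme, 1 M) at ωB97M-V/def2-TZVP//B3LYP-D3(BJ)/def2-SVP in the gas phase.

B: And the starting point of the count?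

A: The reactant here is a single molecule. The end of the path offers a starting point of its own, and from there the step has a barrier that comes to 65.2 kcal/mol above the minimum at the reactant end of the path, in electronic energy at ωB97M-V/def2-TZVP//B3LYP-D3(BJ)/def2-SVP in the gas phase.

B: Where does the step lead?

A: The step has a 31.0 kcal/mol reaction energy between the minima at the two ends of the path, in electronic energy at B3LYP-D3(BJ)/def2-SVP in the gas phase. The path shows a 31.0 kcal/mol reaction energy between the minima at the two ends of the path, in electronic energy at ωB97M-V/def2-TZVP//B3LYP-D3(BJ)/def2-SVP in the gas phase.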